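`C[C:3]1(C)O[C:1](N)=[CH:5][C:7]1=[O:9]`

The single change between the two structures is one group on C3. In `C[C:3]1(C)O[C:1](N)=[CH:5][C:7]1=[O:9]` C3 bears two methyl groups; in `C[CH:3]1O[C:1](N)=[CH:5][C:7]1=[O:9]` one of these is replaced by hydrogen. Nothing else in the five-membered ring is touched: the ring oxygen, the amino group on C1, the C1-C5 double bond and the carbonyl group at C7 with O9 are the same in both.

Where does the varied group sit relative to the atoms that react? The labelled reaction of the methyl member is `C[C:3]1(C)O[C:1](N)=[CH:5][C:7]1=[O:9]>>C[C:3]1(C)O[C:1]1(N)[CH:5]=[C:7]=[O:9]`. C3 lets go of the carbonyl carbon and attaches itself to the carbon that bears the amino group: C3-C7 breaks and C3-C1 forms. The product has a three-membered ring made of C3, the oxygen and C1, and a ketene chain of C5, C7 and O9 hangs from C1. The varied group therefore stands directly on the migrating carbon, the one atom that takes part in both of these bonds.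

What does this exchange do to the height of the barrier? One convention comes ahead of any energy: barriers are counted from the minimum at the reactant end of the path; unless something else is named they are given in electronic energy, in the gas phase, at ωB97M-V/def2-TZVP//B3LYP-D3(BJ)/def2-SVP. With that settled, the calculation finds that from the hydrogen member to the methyl member the barrier in electronic energy above the minimum at the reactant end of the path at ωB97M-V/def2-TZVP//B3LYP-D3(BJ)/def2-SVP in the gas phase goes up by 1.4 kcal/mol, from 76.4 kcal/mol to 77.8 kcal/mol.

Where along the path does each saddle point lie? On this point, the transition state is late in both members.

How do the bonds and charges at the two saddle points compare? For the terms used, by bond order is meant the Wiberg bond order in the IAO basis, by charge the IAO charge, at B3LYP-D3(BJ)/def2-SVP. The bonds to ask about are C3-C7 and C3-C1, both of which end at the substituted carbon. Set side by side, the two members are about the same in the mean share of their change in bond order that the two forming and breaking bonds have made, the charge on C7, the charge on C1 and the synchronicity, all at the transition state.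

What remains is the substituted atom itself. What charge does C3 carry while it is between its two partners? In the computed structures the charge on C3 at the transition state of the methyl member, 0.08 e, is more positive than that at the transition state of the hydrogen member, -0.07 e.

Where does the step end for each member? The product exchanges a five-membered ring for a three-membered one and a ketene in both cases, and for the two end points the reaction energy in electronic energy between the minima at the two ends of the path at ωB97M-V/def2-TZVP//B3LYP-D3(BJ)/def2-SVP in the gas phase for the hydrogen member, 44.3 kcal/mol, is lower than that for the methyl member, 45.7 kcal/mol.

How do the two barriers look at the level of the geometries themselves? There the methyl member has a barrier of 77.3 kcal/mol in electronic energy above the minimum at the reactant end of the path at B3LYP-D3(BJ)/def2-SVP in the gas phase for the methyl member. The hydrogen member comes to a barrier of 76.5 kcal/mol in electronic energy above the minimum at the reactant end of the path at B3LYP-D3(BJ)/def2-SVP in the gas phase for the hydrogen member.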